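Let us put on the board what the forecaster could see, and what stayed hidden. It had the two drawn structures, the bonds that change, the method and the medium. It had no energy, no length and no bond order from any calculation. We start where it started, with `C/[CH:4]=[C:6](\C)O[C:9](=O)[NH:8]C>>C[C@@H:4]([C@:6]1(C)O[C:9]1=O)[NH:8]C`.

The reactant `C/[CH:4]=[C:6](\C)O[C:9](=O)[NH:8]C` is an open chain. C6 carries a methyl group and an oxygen, and that oxygen leads on to the carbonyl carbon C9, which in turn bears N8 with its methyl group. C4 is the other end of the double bond. In the product `C[NH:8][C@@H:4](C)[C@:6]1(C)O[C:9]1=O` a ring of three atoms has appeared, made of C6, the oxygen and C9, and the nitrogen now stands on C4. Reading the two drawings against each other, C9-C6 forms, N8-C4 forms and C9-N8 breaks, while C6-C4 drops to a single bond. The four atoms C4, C6, C9 and N8 make up the whole of the reacting set.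

Now the reasoning from the structures alone. The forecaster reasoned that the small ring with a carbonyl inside it would make the product very costly. It expected the conjugation of the nitrogen with the carbonyl group to be given up as C9-N8 stretches, and it expected the link between the chain oxygen and the alkene to be sacrificed as well. The forecaster thought that the methyl groups on C4 and C6 would help somewhat, but that no polar assistance would be on offer. A very large climb was therefore expected. The forecaster argued that so costly a product should pull the transition state toward itself, so that it should come late on the path. For the geometry it pictured C9-C6 as already fairly short. It pictured C9-N8 as considerably stretched and expected it to be still attached, and it guessed the same distance for both.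

We turn to the calculation, and we begin with geometry. At the saddle point the reacting atoms form a ring of four atoms. For the new carbon-carbon contact the optimised structure has C9-C6 at 1.64 Å at the transition state, against C9-C6 at 1.46 Å at the product end of the path. The blind forecast of 1.95 Å for C9-C6 at the transition state came out 0.31 Å too long. The carbamate bond starts out as C9-N8 at 1.36 Å at the reactant end of the path and is found as C9-N8 at 1.53 Å at the transition state. On that distance, the forecast of 1.95 Å for C9-N8 came out 0.42 Å too long. The third contact closes the four-membered arrangement, and here N8-C4 at the transition state, 2.02 Å, is longer than C9-N8, 1.53 Å.

How far has each bond come? A word on the bookkeeping: charges are IAO charges and bond orders are Wiberg bond orders in the IAO basis, at B3LYP-D3(BJ)/def2-SVP. On this measure C9-C6 has made 60% of its change in bond order at the transition state, and C9-N8 has made 31% of its change in bond order. For the nitrogen's new bond, N8-C4 has made 44% of its change in bond order. The double bond appears as C6-C4 with a bond order of 1.20. As for the sequence, along the path C9-C6 changes before C9-N8, and along the path the bonds change in one stage. Across the set, the three forming and breaking bonds have made 45% of their change in bond order on average at the transition state. That brings us to where the saddle point lies on the path: the blind forecast that the transition state would be late does not hold: the transition state is central.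

The energies remain, and their convention comes along with them: energies are given in electronic energy at ωB97M-V/def2-TZVP//B3LYP-D3(BJ)/def2-SVP in the gas phase, unless something else is named, and a barrier is counted from the minimum at the reactant end of the path. The two ends of the path are separated by a reaction energy of 28.6 kcal/mol in electronic energy between the minima at the two ends of the path at ωB97M-V/def2-TZVP//B3LYP-D3(BJ)/def2-SVP in the gas phase. For the climb we have three functionals on one geometry. One of them yields a 79.0 kcal/mol barrier in electronic energy above the minimum at the reactant end of the path at B3LYP-D3(BJ)/def2-SVP in the gas phase. A second yields an 80.0 kcal/mol barrier in electronic energy above the minimum at the reactant end of the path at M06-2X/def2-TZVP//B3LYP-D3(BJ)/def2-SVP in the gas phase. The third, the one we use throughout, comes out with a 78.7 kcal/mol barrier in electronic energy above the minimum at the reactant end of the path at ωB97M-V/def2-TZVP//B3LYP-D3(BJ)/def2-SVP in the gas phase. Against that number, the blind forecast of 62.0 kcal/mol for the barrier in electronic energy above the minimum at the reactant end of the path at ωB97M-V/def2-TZVP//B3LYP-D3(BJ)/def2-SVP in the gas phase came out 16.7 kcal/mol too low.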